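What sits on the reacting atoms in `COc1cccc(/[CH:3]=[CH:6]/[C:4](C)=[N+:7]=[N-:5])c1>>COc1cccc([C@@H:3]2[CH:6]=[C:4](C)[N:7]=[N:5]2)c1`? C3 carries a hydrogen and a phenyl ring with a methoxy group meta to the chain. Its neighbour C6 carries a hydrogen, and C4 carries a methyl group and N7. N5 stands at the end of the chain, with a formal plus charge on N7 and a formal minus charge on N5. The one bond drawn as new is C3-N5, and it closes a five-membered ring of C3, C6, C4, N7 and N5. In the drawing, C3-C6 drops to a single bond, C6-C4 rises to a double bond, and C4-N7 drops to a single bond. C3 keeps its phenyl ring and C4 keeps its methyl group, and the product carries no formal charges.

The step drawn here, read from left to right, is a 1,5-electrocyclisation of a vinyldiazo compound to a 3H-pyrazole.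

What has to be known here? How high is the saddle point on the way from one minimum to the other, and how much does the answer depend on the level of theory? Does the energy between the two ends depend on it as well? The saddle point and the minima on both sides were optimised at B3LYP-D3(BJ)/def2-SVP, and each other level named here is a single point on those geometries.

Now for the numbers, and energies are given in electronic energy at B3LYP-D3(BJ)/def2-SVP in the gas phase and a barrier is counted from the minimum at the reactant end of the path, unless something else is named. The calculation starts from a 22.1 kcal/mol barrier above the minimum at the reactant end of the path, in electronic energy at B3LYP-D3(BJ)/def2-SVP in the gas phase. What separates the two ends of the path? The answer is a reaction energy of -2.9 kcal/mol between the minima at the two ends of the path, in electronic energy at B3LYP-D3(BJ)/def2-SVP in the gas phase.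

How much of this belongs to the level alone? The geometries stay as they are. Single points on them bring a 21.5 kcal/mol barrier above the minimum at the reactant end of the path, in electronic energy at PBE0-D3(BJ)/def2-TZVP//B3LYP-D3(BJ)/def2-SVP in the gas phase. From B3LYP-D3(BJ)/def2-SVP to PBE0-D3(BJ)/def2-TZVP//B3LYP-D3(BJ)/def2-SVP the barrier, counted from the minimum at the reactant end of the path, moves by 0.6 kcal/mol: the two values count as about the same; both barriers are in electronic energy in the gas phase. And the two ends of the path? Here they come to a reaction energy of -8.9 kcal/mol between the minima at the two ends of the path, in electronic energy at PBE0-D3(BJ)/def2-TZVP//B3LYP-D3(BJ)/def2-SVP in the gas phase.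

One more set of single points remains to be checked, again on the same geometries. The saddle point now stands at a 24.1 kcal/mol barrier above the minimum at the reactant end of the path, in electronic energy at ωB97X-D/def2-TZVP//B3LYP-D3(BJ)/def2-SVP in the gas phase. From B3LYP-D3(BJ)/def2-SVP to ωB97X-D/def2-TZVP//B3LYP-D3(BJ)/def2-SVP the barrier, counted from the minimum at the reactant end of the path, rises by 2.0 kcal/mol; both barriers are in electronic energy in the gas phase. What is left to ask concerns the ends of the path once more, and the answer is a reaction energy of -9.9 kcal/mol between the minima at the two ends of the path, in electronic energy at ωB97X-D/def2-TZVP//B3LYP-D3(BJ)/def2-SVP in the gas phase.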